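As drawn, `O=c1o[cH:1][cH:9][cH:8][cH:2]1.CC(=O)N[C:5](C)=[CH2:3]>>CC(=O)N[C@@:5]1(C)[C@@H:2]2C(=O)O[C@@H:1]([CH:9]=[CH:8]2)[CH2:3]1` brings together a ring and an alkene whose reacting atoms have quite different neighbours. The partner `O=c1[cH:2][cH:8][cH:9][cH:1]o1` is a six-membered lactone ring. In it, C1 is bonded to the ring oxygen, C2 is bonded to the carbonyl carbon, and C8 and C9 link these two atoms along the other side of the ring. In `[CH2:3]=[C:5](C)NC(C)=O`, C5 carries a methyl group and the nitrogen of an acetamide group, whereas C3 is a plain methylene end.

The step drawn here, read from left to right, is a Diels-Alder reaction of a 2-pyrone with an alkene.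

Two bonds form, C2-C5 and C1-C3. C5-C3 drops to a single bond, as do C2-C8 and C9-C1, and C8-C9 rises to a double bond.

The forecaster reasoned that the stabilization given up by the pyrone ring and the substitution at C5 would push the barrier up, and that the polarization of the pair would help. It reasoned that two sigma bonds in place of two pi bonds should release energy, and that the bicyclic lactone bridge and the ring's lost stabilization would temper the release.

What follows is electronic energy at ωB97M-V/def2-TZVP on geometries from B3LYP-D3(BJ)/def2-SVP in the gas phase wherever nothing else is named, with each barrier counted from the complex of the two partners.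

For this saddle point the calculation finds a 30.6 kcal/mol barrier in electronic energy above the complex of the two partners at ωB97M-V/def2-TZVP//B3LYP-D3(BJ)/def2-SVP in the gas phase. Concerning the height of the saddle point, the blind forecast of 22.0 kcal/mol for the barrier in electronic energy above the complex of the two partners at ωB97M-V/def2-TZVP//B3LYP-D3(BJ)/def2-SVP in the gas phase came out 8.6 kcal/mol too low.

The same structures can then be taken through the other levels. Keeping the structures of the saddle point and of the minima on both sides as B3LYP-D3(BJ)/def2-SVP gave them, the barrier in electronic energy above the complex of the two partners in the gas phase is 26.2 kcal/mol at B3LYP-D3(BJ)/def2-SVP, 28.6 kcal/mol at M06-2X/6-311+G(d,p), 29.7 kcal/mol at M06-2X/def2-TZVP, 28.3 kcal/mol at ωB97X-D/def2-SVP and 30.6 kcal/mol at ωB97M-V/def2-TZVP. Three of these levels also come with a shift against the level of the geometries. Here, going from B3LYP-D3(BJ)/def2-SVP to ωB97X-D/def2-SVP//B3LYP-D3(BJ)/def2-SVP, in electronic energy in the gas phase, raises the barrier, counted from the complex of the two partners, by 2.1 kcal/mol. Next, going from B3LYP-D3(BJ)/def2-SVP to M06-2X/6-311+G(d,p)//B3LYP-D3(BJ)/def2-SVP, in electronic energy in the gas phase, raises the barrier, counted from the complex of the two partners, by 2.4 kcal/mol. In the third comparison, going from B3LYP-D3(BJ)/def2-SVP to M06-2X/def2-TZVP//B3LYP-D3(BJ)/def2-SVP, in electronic energy in the gas phase, raises the barrier, counted from the complex of the two partners, by 3.5 kcal/mol.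

The path ends at the product `CC(=O)N[C@:5]1(C)[CH2:3][C@@H:1]2[CH:9]=[CH:8][C@H:2]1C(=O)O2`. There the lactone bridge spans C1 and C2, C3 links C1 to C5, and C5 still carries its methyl group and acetamide nitrogen.

The step has a -8.0 kcal/mol reaction energy in electronic energy between the minima at the two ends of the path at B3LYP-D3(BJ)/def2-SVP in the gas phase. It also has a -16.0 kcal/mol reaction energy in electronic energy between the minima at the two ends of the path at ωB97M-V/def2-TZVP//B3LYP-D3(BJ)/def2-SVP in the gas phase. The blind forecast of -14.0 kcal/mol for the reaction energy in electronic energy between the minima at the two ends of the path at ωB97M-V/def2-TZVP//B3LYP-D3(BJ)/def2-SVP in the gas phase came out 2.0 kcal/mol too high, which counts as a hit.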